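Question: in the step `CC(C)(c1c(F)c(F)c(F)c(F)c1F)[CH:1]=[O+:2][BH3-:4]>>CC(C)(c1c(F)c(F)c(F)c(F)c1F)[CH2:1][O:2][BH2:4]`, which bonds change and how high is the barrier?

Start with the groups on the reacting atoms. C1 is an aldehyde carbon: it carries one hydrogen of its own, a double bond to O2 and a quaternary carbon. That quaternary carbon bears two methyl groups and a pentafluorophenyl ring, a six-membered ring with one position taken by the quaternary carbon and the other five by fluorine. O2 is the carbonyl oxygen, and as drawn it also holds the boron atom B4, which gives O2 a formal plus charge and B4 a formal minus charge. B4 carries three hydrogens, and H4 is the one named.

On the product side C1 carries two hydrogens, the former H4 among them, and it is joined to O2 by a single bond. O2 still holds B4, and B4 keeps two hydrogens. Both formal charges are gone from the drawing.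

Reading the two sides against each other gives the answer to the first half of the question. H4 leaves boron and ends on carbon. B4 and C1 are both bonded to O2, so H4 passes between two atoms that share one neighbour, and the change stays inside one molecule. C1 goes from three neighbours to four, and B4 goes from four neighbours to three. The quaternary carbon, its methyl groups and the fluorinated ring keep all their bonds. The height of the barrier to this transfer is what remains to be answered.

Energies are electronic, at B3LYP-D3(BJ)/def2-SVP; the barrier is counted from the minimum at the reactant end of the path; each number in a solvent rests on single points at the gas-phase geometries and is set against the gas phase; 0.5 kcal/mol or less counts as about the same. For this transfer of H4 the calculation gives a barrier of 16.2 kcal/mol in the gas phase. In the conductor-like model acetonitrile raises the barrier by 4.0 kcal/mol and toluene raises it by 2.3 kcal/mol. In SMD acetonitrile raises the barrier by 4.7 kcal/mol and toluene raises it by 2.2 kcal/mol. The two continuum models part most for acetonitrile: SMD gives a barrier 0.7 kcal/mol higher than the conductor-like model. The charges are IAO charges. The named atoms are the aldehyde carbon C1, its oxygen O2, the boron B4 and the hydrogen H4: H4-C1 forms, B4-H4 breaks, C1-O2 drops to a single bond, and B4-O2 is drawn as a single line on both sides. Signs aside, the named atoms bear 0.12 e more charge at the transition state than at the reactant end of the path. Of every 100 steps computed alike whose named atoms bear over 0.10 e more charge, signs aside, at the transition state, acetonitrile in the conductor-like model lowers the barrier in 62, leaves it about the same in 21 and raises it in 17: this step is one of the 17 with the higher barrier; in SMD acetonitrile raises this step's barrier.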